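Student: Could you walk me through this ring opening, atom by atom, from the ring to the open chain?

Tutor: Gladly, and we start with the drawing alone. Here is the step with its reacting atoms labelled: `CC[C@@H:4]1[CH2:6][C:2](C(F)(F)F)=[N:7]1>>CC/[CH:4]=[N:7]/[C:2](C(F)(F)F)=[CH2:6]`. The left-hand structure holds a ring of four atoms: C2, N7, C4 and C6. C4 carries an ethyl group and one hydrogen, and it is drawn as a stereocentre. C2 carries the trifluoromethyl group and has a double bond to N7. C6 is a methylene group that stands between C2 and C4, and N7 is joined to the two ring carbons C2 and C4 and to nothing else.

The right-hand structure is an open chain. C4 still holds the ethyl group and now has a double bond to N7. N7 is joined on to C2, and C2 still holds the trifluoromethyl group and now has a double bond to C6, which has become a methylene end. Read side by side, the two drawings tell us what must change. C6-C4 breaks, and that bond is part of the ring, so the ring opens. C6-C2 rises to a double bond. N7-C4 rises to a double bond. C2-N7 drops to a single bond.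

The step drawn here, read from left to right, is a four-electron ring opening of a 1-azetine. Charges are IAO charges and bond orders are Wiberg bond orders in the IAO basis. What follows is electronic energy at B3LYP-D3(BJ)/def2-SVP in the gas phase wherever nothing else is named, with each barrier counted from the minimum at the reactant end of the path. The path has a single stage.

Now we walk along that path, and the bond to watch is the one that breaks, C6-C4. On the climb, at 24% of the stretch of the path in which the bonds change the electronic energy at B3LYP-D3(BJ)/def2-SVP in the gas phase is 26.9 kcal/mol above the minimum at the reactant end of the path, with C6-C4 at 1.97 Å (bond order 0.77).

Where does the transition state lie? The transition state lies at 38% of the stretch of the path in which the bonds change.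

How far has the bond change come at that point? Judged by how far the bond change has come at the transition state, 44% (under 40% early, over 60% late), the transition state is central; the per cent of the stretch says where it lies on the way, which is another measure.

How high is the barrier of this step? The calculation finds a 30.7 kcal/mol barrier in electronic energy above the minimum at the reactant end of the path at B3LYP-D3(BJ)/def2-SVP in the gas phase, and beside it stands a 33.6 kcal/mol barrier in electronic energy above the minimum at the reactant end of the path at ωB97M-V/def2-TZVP//B3LYP-D3(BJ)/def2-SVP in the gas phase.

At what place on the stretch is the change in C6-C4 at its midpoint? C6-C4 is half changed at 42% of the stretch of the path in which the bonds change.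

On the other side of the transition state, C6-C4 is again the bond to look at, and at 76% of the stretch of the path in which the bonds change the electronic energy at B3LYP-D3(BJ)/def2-SVP in the gas phase is 15.8 kcal/mol above the minimum at the reactant end of the path, with C6-C4 at 2.43 Å (bond order 0.17). The point at 76% of that stretch is not the path's end: its energy stands 26.4 kcal/mol above the minimum at the product end of the path. For the whole step there is a -10.6 kcal/mol reaction energy in electronic energy between the minima at the two ends of the path at B3LYP-D3(BJ)/def2-SVP in the gas phase.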